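One partner is a diazo compound whose diazo carbon also carries a methyl ester group and a cyano group; the other is an alkene with a cyano group on one of its two carbons. The product is a five-membered ring with a nitrogen-nitrogen double bond.

`COC(=O)[C:9](C#N)=[N+:2]=[N-:4].N#C[CH:8]=[CH2:6]>>COC(=O)[C@:9]1(C#N)[N:2]=[N:4][C@@H:8](C#N)[CH2:6]1`

C9-C6 forms and N4-C8 forms, and the ring closes in the same step. In the calculation the reactant end of the path is one complex in which the two partners lie side by side.

Bond by bond, the Wiberg order (IAO basis, at B3LYP-D3(BJ)/def2-SVP) at the reactant end of the path, then at the transition state, then at the product end: C9-C6 0.00, 0.42, 0.97; N4-C8 0.00, 0.34, 0.95; C9-N2 1.25, 1.13, 0.89; C6-C8 1.89, 1.44, 0.97; N2-N4 2.51, 2.33, 2.01.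

C9-C6 joins the diazo carbon to the methylene end of the alkene, and N4-C8 joins the terminal nitrogen to the alkene carbon that bears the cyano group; the bonds that form or break have come about equally far at the transition state: between 36% and 43% of their change in bond order.

The synchronicity at the transition state is 0.90: it is counted only over the bonds that form or break (C9-C6 and N4-C8), not over those that only change their order, and 1 would mean that all of them have gone through the same share of their change in bond order.

The IAO charges on the labelled atoms, at B3LYP-D3(BJ)/def2-SVP, in e, again at the reactant end of the path, the transition state and the product end: C9 -0.16, -0.04, 0.01; N2 0.27, 0.12, -0.08; N4 0.02, 0.01, -0.06; C6 -0.22, -0.24, -0.25; C8 -0.18, -0.20, -0.07.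

N2 is the central nitrogen of the diazo group, drawn with a formal positive charge and bonded to the diazo carbon on one side and to the terminal nitrogen on the other; among the labelled atoms N2 has become more negative by 0.15 e on the way to the transition state, more than any other. C9 is the diazo carbon itself, with the ester group and a cyano group as its two substituents, and on the way to the transition state C9 has become more positive by 0.12 e: the largest such shift among the labelled atoms.

Reactant end of the path, transition state, product end: in that order, the sum of the Wiberg orders of the changing bonds that end at one atom: N2 (C9-N2 and N2-N4): 3.76, 3.46, 2.90, the transition state's neither the lowest nor the highest of the three by as much as 0.10; C9 (C9-C6 and C9-N2): 1.25, 1.55, 1.86, the transition state's neither the lowest nor the highest of the three by as much as 0.10.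

For the closure of the ring of five reacting atoms through a transition state with the ester carbonyl group s-cis to the C9-N2 bond, the calculation gives a 20.2 kcal/mol barrier in electronic energy above the separated molecules at ωB97M-V/def2-TZVP//B3LYP-D3(BJ)/def2-SVP in the gas phase.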